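The reactant `C/[CH:6]=[C:1](N)\[C:8](N)=[CH:4]/O` is an open chain of four conjugated carbons, C6, C1, C8 and C4. The two inner carbons, C1 and C8, each bear an amino group. The terminal carbon C6 bears a methyl group and a hydrogen, and the other terminal carbon C4 bears a hydroxyl group and a hydrogen. In the product `C[CH:6]1[CH:4](O)[C:8](N)=[C:1]1N` these four carbons make up a four-membered ring. C4-C6 forms as the new bond between the two chain ends. C8-C4 drops to a single bond, and C1-C6 drops to a single bond as well. C8-C1 rises to a double bond, so the one double bond left in the ring lies between the two carbons that carry the amino groups. The reacting atoms form a ring of four atoms at the transition state.

From the structures alone the forecaster reasoned that closing an open diene to a four-membered ring should cost energy. It reasoned that giving up the conjugation would be only partly repaid by the new single bond. The amino groups were expected to stay on a double bond throughout, so the forecaster thought they would alter the demand only slightly, if anything toward a harder closure. The hydroxyl and methyl groups on the chain ends were expected to add somewhat to the demand as the ends meet. Since the product should lie above the reactant, the forecaster expected a transition state close to the product in shape. With one bond forming in one twisting motion, the path should run smoothly and should hold no plateau.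

Two conventions come ahead of the numbers. For the energies, what follows is electronic energy at B3LYP-D3(BJ)/def2-SVP in the gas phase wherever nothing else is named, with each barrier counted from the minimum at the reactant end of the path. For the bonds, by bond order is meant the Wiberg bond order in the IAO basis, by charge the IAO charge.

The quantity to watch along the path is the contact between the two chain ends. At the middle of the bond changes the calculation gives this state of the molecule: 50% into the stretch of the path in which the bonds change, the electronic energy at B3LYP-D3(BJ)/def2-SVP in the gas phase stands at 47.6 kcal/mol above the minimum at the reactant end of the path; C4-C6 is 2.30 Å long (bond order 0.45). Where does the transition state lie? According to the calculation, the transition state lies at 54% of the stretch of the path in which the bonds change. On its position, the blind forecast that the transition state would be late does not hold: judged by how far the bond changes have come, the transition state is central.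

How high is the top of the path? The calculation gives a 47.9 kcal/mol barrier in electronic energy above the minimum at the reactant end of the path at B3LYP-D3(BJ)/def2-SVP in the gas phase. A single-point energy on the same geometry gives a 49.6 kcal/mol barrier in electronic energy above the minimum at the reactant end of the path at ωB97M-V/def2-TZVP//B3LYP-D3(BJ)/def2-SVP in the gas phase. On the height, the blind forecast of 40.0 kcal/mol for the barrier in electronic energy above the minimum at the reactant end of the path at B3LYP-D3(BJ)/def2-SVP in the gas phase came out 7.9 kcal/mol too low.

Beyond the top, what remains to look at is the closed ring at the end of the bond changes, where the calculation finds that 100% into the stretch of the path in which the bonds change, the electronic energy at B3LYP-D3(BJ)/def2-SVP in the gas phase stands at 22.1 kcal/mol above the minimum at the reactant end of the path; C4-C6 is 1.72 Å long (bond order 0.89). On the shape of the path, the blind forecast that the path would run in one stage holds: the path has a single stage.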